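Which bonds have to be made and broken in `[F:5][C:4][F:1].CC(C)(c1cc(F)cc(F)c1)[C:8]#[CH:7]>>CC(C)(c1cc(F)cc(F)c1)[C:8]1=[CH:7][C@:4]1([F:5])[F:1]`, and how high is the barrier of this step?

As drawn, from left to right, this step is an addition of a singlet carbene to an alkyne (a cyclopropene forms).

Let us take the bonds one at a time. C4-C7 and C4-C8 are the two that form, and they share the atom C4. That atom is the carbene carbon of difluorocarbene, `[F:5][C:4][F:1]`: it carries F5 and F1, and it has no hydrogen. The other molecule, `[CH:7]#[C:8]C(C)(C)c1cc(F)cc(F)c1`, is a terminal alkyne, with its triple bond between C7 and C8. C7 is the end of the chain and bears one hydrogen. C8 bears a quaternary carbon, and that carbon carries two methyl groups and a phenyl ring with fluorine atoms at both meta positions. Nothing breaks outright in the drawing. The one bond that changes between the alkyne carbons is C7-C8, which drops to a double bond. What is new in the product, `CC(C)([C:8]1=[CH:7][C:4]1([F:5])[F:1])c1cc(F)cc(F)c1`, is a three-membered ring of C4, C7 and C8, with the double bond inside the ring. C4 now bears F5, F1 and both alkyne carbons, C7 bears its hydrogen, and C8 bears the quaternary carbon.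

The two barriers are taken from the separated molecules; one level serves throughout, B3LYP-D3(BJ)/def2-SVP in the gas phase, for geometries and harmonic frequencies too; in this class two molecules meet at the saddle point. Vibrations keep half a quantum each even at absolute zero: the zero-point energy; its change on the way to the saddle point goes into the barrier. This step's barrier goes from 5.8 kcal/mol in electronic energy to 6.5 kcal/mol with zero-point energy: by +0.7 kcal/mol. Among 94 steps of this class the correction runs from +0.6 kcal/mol to +0.9 kcal/mol in four cases of five, with +0.8 kcal/mol as its median; the step told here lies inside that range. To estimate a further step of this class, add 0.8 kcal/mol to its electronic barrier and expect to be within 0.2 kcal/mol, as for at least four in five counted steps. The rule's answer for this step is 6.6 kcal/mol, the calculated barrier 6.5 kcal/mol; they part by 0.1 kcal/mol: inside the margin.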